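Let us begin at the reactant end of the path, before any bond has started to change, and take the whole step as drawn: `FC(F)(F)c1ccc(-c2cc[n:1][c:3]([N:2]=[N+:4]=[N-:9])c2)cc1>>FC(F)(F)c1ccc(-c2cc[n:1]3[n:9][n:4][n:2][c:3]3c2)cc1`. The step drawn here, read from left to right, is an azide-tetrazole ring closure.

What do you have on the left? You have a six-membered pyridine ring, and its ring nitrogen carries the label N1. Next to N1 stands the ring carbon C3, and C3 carries an azide group. Read that group outward from the ring. N2 is bonded to C3, N4 stands in the middle of the chain with a formal positive charge, and N9 stands at the free end with a formal negative charge. N1 itself carries no substituent.

What else sits near the reacting atoms? C3 has N1 on one side and, on the other, a ring carbon bearing hydrogen. The next ring carbon along bears a phenyl ring, and that carbon is para to N1. The phenyl ring in turn carries a trifluoromethyl group, para to its bond to the pyridine ring. On its other side, N1 has a ring carbon bearing hydrogen as its neighbour.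

Now look at the right side. The product has a five-membered ring fused to the six-membered ring, and the phenyl ring and its trifluoromethyl group stand unchanged. The formal charges of the azide group are gone from the drawing. The atoms of the new ring are N1, N9, N4, N2 and C3, and N1 and C3 belong to both rings.

Which bonds change? One bond forms: N1-N9 is the new bond, and it joins the free end of the chain to the ring nitrogen. Does any bond break? None does, for every atom of the azide group stays attached to its neighbours. Further bonds stay in place and change in order. C3-N2 is drawn single on the left and gains double-bond character in the new ring on the right. N2-N4 and N4-N9 are drawn double on the left and are aromatic bonds of the new ring on the right; in the Kekulé form N2-N4 becomes single, while N4-N9 is still written double.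

How high is the path, then, and how far has N1-N9 come at its saddle point?

Counted from the minimum at the reactant end of the path, the energies are electronic, at B3LYP-D3(BJ)/def2-SVP in the gas phase; how far a bond has come is measured by the share made of its change in Wiberg bond order from end to end of the path. 20.8 kcal/mol up to the saddle point, +1.7 kcal/mol from end to end of the path. The saddle point has N1-N9 at 1.97 Å (bond order 0.45). The 382 steps of its class, computed alike, have a median of 36% for how far the forming bond has come at the saddle point, and eight of ten lie between 23% and 39%; here it is 37%: this step lies inside that span. Up to a reaction energy of +0.9 kcal/mol, their median, these steps make up the half with the lower reaction energies, with saddle points at a median of 25%; the other half at 38%: in this class the bonds have come less far at the saddle points of the steps with the lower reaction energies; this step is of the half with the higher reaction energies. Three classes, computed alike and ordered by their median reaction energies, each with that median and, behind it, the median of how far the bonds have come at its saddle points: 233 steps of the kind a 1,3-dipolar cycloaddition of a diazo compound to an alkyne: -44.0 kcal/mol, 27%; 174 steps of the kind a 6 pi electrocyclic ring closure: -22.7 kcal/mol, 40%; this step's own class, 382 steps: +0.9 kcal/mol, 36%. In this step's class the bonds have come within 13 points of the class's median in eight of ten or more of the steps: so much to allow for on a next step of the class; less far the lower that next step's reaction energy. With the geometries unchanged, a better level, ωB97M-V/def2-TZVP, gives this step a reaction energy of -3.8 kcal/mol. In electronic energy the step is therefore downhill, not uphill. At ωB97M-V/def2-TZVP the median reaction energy for this step's class would be about -5 kcal/mol in place of +0.9 kcal/mol, so over half of the steps counted for it are downhill, not uphill.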